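The task is to follow one reaction along its computed path, from the two reactants to the ring, and to say how high the barrier is and where the transition state lies: `FC(F)[C:5]#[N+:4][S-:3].C[C:9](C)=[N:2]C(F)(F)F>>C[C:9]1(C)[S:3][N:4]=[C:5](C(F)F)[N:2]1C(F)(F)F`.

Start with the reacting atoms as drawn. In `FC(F)[C:5]#[N+:4][S-:3]` the carbon C5 carries the difluoromethyl group and is joined by a triple bond to N4, which holds a formal positive charge; beyond N4 stands S3, with a formal negative charge. S3 carries no other group. In `C[C:9](C)=[N:2]C(F)(F)F` the carbon C9 carries two methyl groups and is joined by a double bond to N2, and N2 carries the trifluoromethyl group. A fluorinated group thus sits directly on C5 and another directly on N2.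

Two bonds form: C5-N2 and S3-C9. The carbon C5 of the one reactant joins the imine nitrogen, and S3 joins the imine carbon. N2-C9 drops to a single bond, and C5-N4 is drawn as a double bond in `C[C:9]1(C)[S:3][N:4]=[C:5](C(F)F)[N:2]1C(F)(F)F`. The drawn product is a five-membered ring. Its ring atoms, read round from C9, are S3, N4, C5 and N2. C9 keeps its two methyl groups.

As drawn, from left to right, this step is a 1,3-dipolar cycloaddition of a nitrile sulfide to an imine.

What remains open is the energy profile along the path, and that takes two conventions. Unless something else is named, an energy here is an electronic energy at B3LYP-D3(BJ)/def2-SVP in the gas phase, and a barrier is counted from the complex of the two partners. Further, by bond order is meant the Wiberg bond order in the IAO basis, by charge the IAO charge.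

The atoms to look at are C5 and N2 on one side and S3 and C9 on the other. In the calculation, at 1% of the stretch of the path in which the bonds change the electronic energy at B3LYP-D3(BJ)/def2-SVP in the gas phase is 5.0 kcal/mol above the complex of the two partners, with C5-N2 at 2.44 Å (bond order 0.06), S3-C9 at 3.11 Å (0.06).

How high is the barrier? The climb comes out as a 10.3 kcal/mol barrier in electronic energy above the complex of the two partners at B3LYP-D3(BJ)/def2-SVP in the gas phase. Beside it stands a 12.9 kcal/mol barrier in electronic energy above the complex of the two partners at ωB97M-V/def2-TZVP//B3LYP-D3(BJ)/def2-SVP in the gas phase.

Where does the transition state lie on the path? The transition state lies at 29% of the stretch of the path in which the bonds change.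

How far have the two forming bonds come at the transition state? The two forming bonds have made 27% of their change in bond order at the transition state, on average: by that measure (under 40% early, over 60% late) it is early; where it lies on the way, in per cent of the stretch, is another measure. Along this reaction, the path runs in one stage.

Attention returns to C5-N2 and S3-C9, the two bonds drawn as new in the ring. What lengths and bond orders do they show at the close of the stretch in which the bonds change? At 100% of the stretch of the path in which the bonds change the electronic energy at B3LYP-D3(BJ)/def2-SVP in the gas phase is 24.4 kcal/mol below the complex of the two partners, with C5-N2 at 1.44 Å (bond order 0.98), S3-C9 at 1.90 Å (0.90).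

At 100% of that stretch the path is not yet at its end: the energy there lies 3.6 kcal/mol above the minimum at the product end of the path. The step has a reaction energy of -28.0 kcal/mol in electronic energy between the minima at the two ends of the path at B3LYP-D3(BJ)/def2-SVP in the gas phase. On the same geometries the more reliable ωB97M-V/def2-TZVP gives this step a reaction energy of -36.0 kcal/mol.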